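`CC(=O)O[C:4](=[CH2:6])[N-:8][N+:2]#[C:7]c1ccccc1`

Read off the drawing: C7 carries a phenyl group, C4 carries an acetoxy group through its ester oxygen, and C6 is a bare methylene end with two hydrogens. The carbonyl and methyl of the acetoxy group lie beyond that oxygen, on no reacting atom. The step as drawn: `CC(=O)O[C:4](=[CH2:6])[N-:8][N+:2]#[C:7]c1ccccc1>>CC(=O)O[C:4]1=[N:8][N:2]=[C:7](c2ccccc2)[CH2:6]1`.

The reactant is an open chain of five atoms, running C6, C4, N8, N2, C7. C6 is double-bonded to C4, C4 is singly bonded to N8, N8 is joined to N2, and N2 is triply bonded to C7. Formal charges sit on two neighbours in the middle of the chain: minus on N8, plus on N2. The acetoxy-bearing carbon links the methylene end to this charged nitrogen pair, and the phenyl-bearing carbon caps the other end.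

The two chain ends meet: C7-C6 forms, joining the phenyl-bearing carbon to the methylene end. Around that new bond the drawing shifts: N8-C4 rises to a double bond, C4-C6 drops to a single bond, and C7-N2 drops to a double bond. The formal charges on N8 and N2 are gone.

The product is a neutral five-membered ring. In it, C6 is a methylene flanked by C4 and C7.

We have computed 34 reactions of this reaction's class ourselves and counted them into a card (the numbers of one class's reactions, counted together); as drawn, each of them is a 1,5-electrocyclisation of an N-vinyl nitrile imine; they all start from an N-vinyl nitrile imine with phenyl on the nitrile carbon and a group on the vinyl carbon that bears nitrogen. Electronic energies throughout, at ωB97M-V/def2-TZVP//B3LYP-D3(BJ)/def2-SVP in the gas phase; barriers are measured from the minimum at the reactant end of the path. The barriers on the card centre on a median of 13.3 kcal/mol and, for eight of ten, stay between 11.8 kcal/mol and 14.4 kcal/mol. How far the median of the others carries as an estimate, the members show: left out in turn and given it, they are missed by 0.8 kcal/mol on the mean; for 91% of them it lies within two kcal/mol. Left out in its turn, this reaction is given 13.3 kcal/mol. This reaction's own calculation finds a barrier of 12.6 kcal/mol. This reaction's barrier falls inside the span of eight of ten of the card's barriers. The estimate stands 0.7 kcal/mol too high, which is about as large as the 0.8 kcal/mol that the card errs by on the mean. At the saddle point, C7-C6 measures 2.39 Å to 2.45 Å in eight of ten of the card's reactions, 2.41 Å by the card's estimate and 2.43 Å in the calculation.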